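The ring of atoms in which the bonds change belongs to the reaction `C[CH2:9]C.N[O:2][CH:5]=O>>C[CH:9](C)[CH:5]=O.N[OH:2]`. Sorted by what happens to the bonds, this step stands with steps that start from two molecules, from a public data set, recomputed at one level, in which likewise a carbon-carbon bond forms, a hydrogen-oxygen bond forms, a carbon-hydrogen bond breaks and a carbon-oxygen bond breaks. In the steps of one class the same bonds change and the same ones share an atom; the members have at most 10 non-hydrogen atoms. At the saddle point that ring holds four atoms: C9, H9, O2 and C5. One of the two molecules is propane, a chain of three carbons with no functional group. Its middle carbon, C9, is a methylene carbon: it carries two methyl groups, the hydrogen H9 and one further hydrogen. The other molecule is the formate ester of hydroxylamine, a chain of four non-hydrogen atoms. Its oxygen O2 stands between an amino nitrogen and the formyl carbon C5, and C5 also carries a hydrogen and a doubly bonded oxygen. Every heteroatom of the reaction lies in this ester. Two bonds break in this step: C9-H9 breaks, parting H9 from the methylene carbon, and C5-O2 breaks, parting the formyl carbon from the ester oxygen. Two bonds form in the same step: C9-C5 forms between the methylene carbon and the formyl carbon, and H9-O2 forms between the hydrogen and the ester oxygen. The products are isobutyraldehyde and hydroxylamine. In the aldehyde, C9 now has three carbon neighbours, the two methyl carbons and C5, along with one hydrogen. In hydroxylamine, O2 now bears the former H9 beside its amino group. In this class two molecules meet at the saddle point; level, geometries and harmonic frequencies: B3LYP-D3(BJ)/def2-SVP; ideal gases, 298.15 K, 1 atm each; barriers count from the separated molecules. Zero-point energy, thermal enthalpy and entropy all change on the way up; the first two changes, and minus the temperature times the third, make the electronic barrier a free energy of activation. For this step the calculation gives 71.7 kcal/mol in electronic energy and 80.5 kcal/mol in free energy: its correction is +8.8 kcal/mol. +11.7 kcal/mol is the entropy term by itself: where two molecules moved and turned freely, one unit does so at the saddle point, and the rest has become vibration. +8.2 kcal/mol is the median correction over 71 of the class's steps, and +6.4 kcal/mol to +9.4 kcal/mol holds four in five of them; the step told here lies inside that range. With only the electronic barrier of a further step in hand: add 8.2 kcal/mol, keep 1.8 kcal/mol as margin; at least four of five counted steps lay inside. Tried on this step: 71.7 kcal/mol and 8.2 kcal/mol add up to 79.9 kcal/mol; the calculation gives 80.5 kcal/mol: 0.6 kcal/mol off, inside the margin.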